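Bonds to make and break in `C[SiH:8](C)[C:9](C1CCCC1)=[O:5]>>C[SiH:8](C)[O:5][C:9]C1CCCC1`: Si8-O5 and Si8-C9. The step drawn here, read from left to right, is a 1,2-shift of silicon from carbon to oxygen in an acylsilane. Si8-O5 is the new bond on the product side, and Si8-C9 is the one that is gone. Left side first. C9 is the carbonyl carbon: it is double-bonded to O5 and carries two further substituents, Si8 and a cyclopentyl group. That group is a saturated five-membered ring of carbons, joined to C9 through one ring carbon, and C9 itself stands outside the ring. Si8 has four bonds in the reactant: to C9, to two methyl groups and to one hydrogen. O5 is terminal there, with C9 as its sole partner. Now the right side. O5 bridges Si8 and C9, and C9-O5 drops to a single bond. Si8 keeps four bonds as drawn, with O5 as the partner that links it to the rest of the molecule. C9 has two neighbours in the product, O5 and the ring carbon, and carries no hydrogen. The product is a siloxycarbene, with C9 as its carbene carbon.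

The comparison is of electronic energies in the gas phase; reaction energies are differences between the reactant and the product, each at its lowest located minimum; only the level of the energy changes: the geometries are those of B3LYP-D3(BJ)/def2-SVP. The reaction energy of this step is 28.9 kcal/mol at B3LYP/def2-SVP, 31.9 kcal/mol at B3LYP-D3(BJ)/def2-SVP, a shift of +3.0 kcal/mol. Over 105 counted steps of this class, the median shift is +1.8 kcal/mol, with eight of ten between +0.9 kcal/mol and +2.8 kcal/mol; this step is among those counted and lies over that span. As to a further step of the class, add 1.8 kcal/mol to its reaction energy at B3LYP/def2-SVP to estimate the one at B3LYP-D3(BJ)/def2-SVP, with a margin of 1.0 kcal/mol (how far the span above reaches from its median); what the margin covers is the shift's spread among the counted steps, not the error of either level. Applied to this step, the rule turns 28.9 kcal/mol into 30.7 kcal/mol (plus 1.8 kcal/mol); the calculation at B3LYP-D3(BJ)/def2-SVP has 31.9 kcal/mol; 1.2 kcal/mol apart, outside the margin.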